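Start with the reaction as drawn, `CC(=O)[C:8]#[N+:3][N-:4]C.Cl[C:5]#[CH:9]>>CC(=O)[c:8]1[n:3][n:4](C)[cH:9][c:5]1Cl`, and the groups at its reacting atoms: an acetyl group on C8, a methyl group on N4, a chlorine on C5, a lone hydrogen on C9. The step drawn here, read from left to right, is a 1,3-dipolar cycloaddition of a nitrile imine to an alkyne.

The nitrile imine `C[N-:4][N+:3]#[C:8]C(C)=O` has a reacting stretch three atoms long: C8, N3 and N4 in an open chain. C8 is joined to N3 by a triple bond and carries the acetyl group through its carbonyl carbon. N3 bears the formal plus charge and N4 the formal minus charge, and N4 also carries the methyl group. The alkyne `[CH:9]#[C:5]Cl` is a two-carbon unit, C5 triple-bonded to C9, with the chlorine at C5 and the hydrogen at C9. As drawn, the bonds to the acetyl group, the methyl group, the chlorine and the hydrogen all stay in place.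

Two bonds form. C8-C5 joins the acetyl-bearing carbon to the chlorine-bearing alkyne carbon, and N4-C9 joins the methyl-bearing nitrogen to the hydrogen-bearing alkyne carbon. No bond breaks. C8-N3 and C5-C9, both triple on the left, stand as ring bonds on the right, and neither stays triple. What is new in `CC(=O)[c:8]1[n:3][n:4](C)[cH:9][c:5]1Cl` is a five-membered ring of C8, N3, N4, C9 and C5, with both formal charges gone.

Gas phase, electronic energies, barriers from the separated molecules; the geometries come from B3LYP-D3(BJ)/def2-SVP. From B3LYP-D3(BJ)/def2-SVP to ωB97M-V/def2-TZVP this step's barrier goes from 6.9 kcal/mol to 10.1 kcal/mol: by +3.2 kcal/mol. Of its class 103 steps are computed alike: for them that move has a median of +3.5 kcal/mol, and eight of ten lie between +2.6 kcal/mol and +4.8 kcal/mol: this step lies inside that span. The barrier at B3LYP-D3(BJ)/def2-SVP with the class's median added came within 1.3 kcal/mol of the barrier at ωB97M-V/def2-TZVP in eight of ten or more of these steps: allow for as much on a next step of the class. For this step the sum is 10.4 kcal/mol and the barrier at ωB97M-V/def2-TZVP 10.1 kcal/mol: 0.3 kcal/mol apart, within the allowance.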